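Start with what is drawn: `CO[C:9](=[CH2:8])[O:1][CH2:3]/[CH:7]=[CH:6]/Oc1ccccc1>>CO[C:9]([CH2:8][C@@H:6](Oc1ccccc1)[CH:7]=[CH2:3])=[O:1]`. C9 carries a methoxy group and O1, and it is double-bonded to the methylene carbon C8. O1 leads on to the methylene carbon C3, C3 is joined to C7, and C7 is double-bonded to C6, which bears the phenoxy group. In the product C6 still bears the phenoxy group, now beside C8 and the vinyl group made of C7 and C3, while C9 has become an ester carbon.

Reading the two drawings against each other: C8-C6 forms and O1-C3 breaks. C9-O1 rises to a double bond and C3-C7 rises to a double bond. C8-C9 drops to a single bond, and C7-C6 drops to a single bond.

As drawn, from left to right, this step is a Claisen-type [3,3]-sigmatropic rearrangement of an allyl vinyl or allyl aryl ether, sulfide or amine.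

At the saddle point the reacting atoms form a ring of six atoms, in a chair.

Now the height of the climb, from the structures alone. The forecaster reasoned that the methoxy group on C9 makes the vinyl partner electron rich, so the barrier should sit below that of a plain allyl vinyl ether. It expected the phenoxy group on C6 to stabilize partial positive charge there and give a further lowering.

Then the energy of the whole step. The forecaster argued that turning C8-C9 into a single bond and C9-O1 into a carbonyl should be strongly favourable. It expected two smaller losses to oppose this: the conjugation of the phenoxy group with C7-C6 would vanish and an internal alkene would become a terminal one.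

On to numbers, with one convention for all of them: unless something else is named, barriers are counted from the reactant at its lowest located minimum and given in electronic energy, in the gas phase, at ωB97M-V/def2-TZVP//B3LYP-D3(BJ)/def2-SVP. The saddle point stands at a 23.1 kcal/mol barrier at ωB97M-V/def2-TZVP//B3LYP-D3(BJ)/def2-SVP in the gas phase, in electronic energy, above the reactant at its lowest located minimum. The blind forecast of 23.0 kcal/mol for the barrier in electronic energy above the reactant at its lowest located minimum at ωB97M-V/def2-TZVP//B3LYP-D3(BJ)/def2-SVP in the gas phase lies 0.1 kcal/mol under the calculated value and counts as a hit.

That is one barrier, and the same saddle point carries several figures. Zero-point energy comes first, giving a 21.5 kcal/mol barrier at ωB97M-V/def2-TZVP//B3LYP-D3(BJ)/def2-SVP in the gas phase, in electronic energy with zero-point energy, above the reactant at its lowest located minimum. Enthalpy is next, with a 21.4 kcal/mol barrier at ωB97M-V/def2-TZVP//B3LYP-D3(BJ)/def2-SVP in the gas phase, in enthalpy, above the reactant at its lowest located minimum.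

Note for later: the free energy of activation is the gap in free energy between the transition state and the reactant, the quantity a rate constant depends on.

For this step the free-energy count comes to a 22.3 kcal/mol barrier at ωB97M-V/def2-TZVP//B3LYP-D3(BJ)/def2-SVP in the gas phase, in free energy (harmonic, 1 atm), above the reactant at its lowest located minimum. The barrier, counted from the reactant at its lowest located minimum, moves by 0.8 kcal/mol when free energy (harmonic, 1 atm) takes the place of electronic energy at B3LYP-D3(BJ)/def2-SVP in the gas phase: the two values count as about the same. Treating the low modes separately gives a 21.9 kcal/mol barrier at ωB97M-V/def2-TZVP//B3LYP-D3(BJ)/def2-SVP in the gas phase, in free energy (low modes after Grimme, 1 atm), above the reactant at its lowest located minimum. The other standard state comes with a 22.3 kcal/mol barrier at ωB97M-V/def2-TZVP//B3LYP-D3(BJ)/def2-SVP in the gas phase, in free energy (harmonic, 1 M), above the reactant at its lowest located minimum, and with the low modes treated separately it comes with a 21.9 kcal/mol barrier at ωB97M-V/def2-TZVP//B3LYP-D3(BJ)/def2-SVP in the gas phase, in free energy (low modes after Grimme, 1 M), above the reactant at its lowest located minimum.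

Next, the zero of the count. The path starts from its own minimum, and from there the step shows a 20.8 kcal/mol barrier at ωB97M-V/def2-TZVP//B3LYP-D3(BJ)/def2-SVP in the gas phase, in electronic energy, above the minimum at the reactant end of the path.

Last, where the step leads. The path ends with a reaction energy of -35.8 kcal/mol at ωB97M-V/def2-TZVP//B3LYP-D3(BJ)/def2-SVP in the gas phase, in electronic energy, between the minima at the two ends of the path. The geometry method alone has a reaction energy of -34.2 kcal/mol at B3LYP-D3(BJ)/def2-SVP in the gas phase, in electronic energy, between the minima at the two ends of the path. A further count comes to a reaction energy of -35.0 kcal/mol at ωB97M-V/def2-TZVP//B3LYP-D3(BJ)/def2-SVP in the gas phase, in electronic energy, between the reactant and the product, each at its lowest located minimum. The blind forecast of -20.0 kcal/mol for the reaction energy in electronic energy between the reactant and the product, each at its lowest located minimum at ωB97M-V/def2-TZVP//B3LYP-D3(BJ)/def2-SVP in the gas phase lies 15.0 kcal/mol over the calculated value.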